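`[CH2:9]=[S+:3][O-:1].C[C:6](C)=[CH:5]c1ncco1>>C[C:6]1(C)[O:1][S:3][CH2:9][C@@H:5]1c1ncco1`

`[CH2:9]=[S+:3][O-:1].C[C:6](C)=[CH:5]C(F)(F)F>>C[C:6]1(C)[O:1][S:3][CH2:9][C@@H:5]1C(F)(F)F`

The two reactions shown share their class: either one, taken from left to right as drawn, is a 1,3-dipolar cycloaddition of a sulfine (a thiocarbonyl oxide) to an alkene.

Both the oxazol-2-yl member and the trifluoromethyl member have the same sulfine on the left-hand side: the methylene carbon C9 is doubly bonded to S3, which carries a formal positive charge, and S3 is singly bonded to O1, which carries a formal negative charge. The second molecule on that side is in each case an alkene whose double bond joins C5 to C6; C6 bears two methyl groups, and C5 bears one hydrogen and the group that varies. On the right-hand side stands one molecule, with a ring of five atoms in the order O1, S3, C9, C5, C6. C9-C5 and O1-C6 are the new bonds. C9-S3 drops to a single bond, C5-C6 drops to a single bond, and the two formal charges are gone. The changed group is the oxazol-2-yl group in one member and the trifluoromethyl group in the other. The oxazol-2-yl group is bound through the ring carbon between its oxygen and nitrogen, the trifluoromethyl group through its carbon. On each side the group sits directly on C5, an atom whose bonds change: on the left-hand side C5 is an alkene carbon, and on the right-hand side it is a ring carbon bonded to C9 and C6.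

Two reaction energies within 1.0 kcal/mol of each other are too close to call; otherwise the more negative one is named as the lower; the four numbers rest on the structures optimised at B3LYP-D3(BJ)/def2-SVP; for both members the reaction energy is taken between the separate, relaxed molecules of the two sides, right-hand side less left-hand side; gas phase and electronic energy are common to the four reaction energies.

The reaction energies at B3LYP-D3(BJ)/def2-SVP are -42.8 kcal/mol (the oxazol-2-yl member) and -48.2 kcal/mol (the trifluoromethyl member), so that the trifluoromethyl member lies 5.4 kcal/mol lower.

Taken at B3LYP-D3(BJ)/def2-TZVP, the reaction energy is -25.2 kcal/mol in the oxazol-2-yl member's case and -28.7 kcal/mol in the trifluoromethyl member's, so that the trifluoromethyl member lies 3.5 kcal/mol lower.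

On paper, the trifluoromethyl member's reaction forwards and the oxazol-2-yl member's backwards add up to an exchange, whose energy is the trifluoromethyl member's reaction energy less the oxazol-2-yl member's.

Between B3LYP-D3(BJ)/def2-SVP and B3LYP-D3(BJ)/def2-TZVP the shifts in reaction energy are +17.6 kcal/mol for the oxazol-2-yl member, +19.5 kcal/mol for the trifluoromethyl member: the difference goes from -5.4 kcal/mol to -3.5 kcal/mol, a change of 1.9 kcal/mol.

For this class the count runs over 495 pairs, which draw on 378 reactions: one reaction energy shifts by 18.3 kcal/mol and a pair's difference by 0.6 kcal/mol (median sizes); in eight pairs out of ten the difference changes by 1.5 kcal/mol at most; 384 pairs can be ranked at B3LYP-D3(BJ)/def2-SVP, and at B3LYP-D3(BJ)/def2-TZVP the ranking is unchanged in 339, reversed in 2 and lost, as too close, in 43; this pair is one of the pairs counted for the class.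

Looking ahead to the next pair of this class, carry the difference at B3LYP-D3(BJ)/def2-SVP over unchanged; eight times out of ten the difference at B3LYP-D3(BJ)/def2-TZVP lies within 1.5 kcal/mol of that; in 339 of the 384 ranked pairs the lower member stays the same; a difference changes by 0.6 kcal/mol in the median, a reaction energy on its own shifts by 18.3 kcal/mol: at least twice as much; the counts compare one setting with the other and give no verdict on either level.

Carried over unchanged, this pair's difference would be off by 1.9 kcal/mol, outside the 1.5 kcal/mol allowed; the ranking is the same both times: the trifluoromethyl member lies lower at B3LYP-D3(BJ)/def2-SVP and at B3LYP-D3(BJ)/def2-TZVP.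

How often such an estimate holds was counted on some computed cases of the class; for further cases it may hold less often.

With the geometries unchanged, a better level, ωB97M-V/def2-TZVP, gives reaction energies of -36.4 kcal/mol for the oxazol-2-yl member and -38.6 kcal/mol for the trifluoromethyl member.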